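In the six-membered ring of `C[c:6]1[n:3][cH:7][cH:9][n:4][n:2]1`, C6 carries a methyl group and stands between N2 and N3, while C9 carries a hydrogen and stands between N4 and C7. C6 and C9 lie across the ring from each other. On the alkene `CO/[CH:11]=[CH:8]/C=O`, C11 bears a methoxy group and C8 bears a formyl group. The reaction as drawn is `C[c:6]1[n:3][cH:7][cH:9][n:4][n:2]1.CO/[CH:11]=[CH:8]/C=O>>CO[C@@H:11]1[C@:6]2(C)[N:3]=[CH:7][C@@H:9]([N:4]=[N:2]2)[C@H:8]1C=O`. As drawn, from left to right, this step is a Diels-Alder reaction of an azine with an alkene. Two bonds form, C6-C11 and C9-C8, and these join the alkene carbons to the two opposite ring carbons. In the drawn product, C11-C8 is a single bond, while N2-N4 and N3-C7 are double bonds.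

From these structures one would expect the two new bonds to close in a single event, with one transition state and no intermediate. The forecaster reasoned that C6 would become a quaternary centre and that C6-C11 would lag there. It reasoned that the methoxy group on C11 would push density onto C8. It expected C9-C8 to run ahead of C6-C11. The forecaster thought that the alkene would be a weak partner for the ring, and it expected the barrier to carry the cost of breaking the ring's conjugation. The transition state should stand midway, with both new bonds partly formed and neither near its final length.

Here the level is B3LYP-D3(BJ)/def2-SVP in the gas phase, energies are told in electronic energy and a barrier is measured from the complex of the two partners, save where something else is named. Charges are IAO charges and bond orders are Wiberg bond orders in the IAO basis. The bonds to watch along the path are C6-C11 and C9-C8. 2% of the way along the stretch of the path in which the bonds change, the electronic energy at B3LYP-D3(BJ)/def2-SVP in the gas phase lies 14.4 kcal/mol above the complex of the two partners; C6-C11 measures 2.65 Å (bond order 0.05), C9-C8 measures 2.56 Å (0.05). The blind forecast that the path would run in one stage holds: along the path the bonds change in one stage.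

Where does the transition state lie? The transition state lies at 55% of the stretch of the path in which the bonds change. As for its position by bond order, the blind forecast that the transition state would be central holds: the two forming bonds have made 47% of their change in bond order at the transition state, on average: by that measure (under 40% early, over 60% late) it is central; where it lies on the way, in per cent of the stretch, is another measure.

How high does the path climb? The calculation arrives at a barrier of 35.3 kcal/mol at ωB97M-V/def2-TZVP//B3LYP-D3(BJ)/def2-SVP in the gas phase, in electronic energy, above the complex of the two partners. The path's own profile peaks at a barrier of 33.6 kcal/mol at B3LYP-D3(BJ)/def2-SVP in the gas phase, in electronic energy, above the complex of the two partners. The blind forecast of 24.0 kcal/mol for the barrier in electronic energy above the complex of the two partners at B3LYP-D3(BJ)/def2-SVP in the gas phase came out 9.6 kcal/mol too low.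

Do C9-C8 and C6-C11 change together or one after the other? The blind forecast that C9-C8 would change before C6-C11 along the path has the numbers leaning in its favour: they put C9-C8 ahead, though not by enough on every measure for a firm call.

Beyond the transition state, the next look goes to C6-C11 and C9-C8. 74% of the way along the stretch of the path in which the bonds change, the electronic energy at B3LYP-D3(BJ)/def2-SVP in the gas phase lies 28.9 kcal/mol above the complex of the two partners; C6-C11 measures 2.03 Å (bond order 0.55), C9-C8 measures 1.76 Å (0.75). From the point at 74% of that stretch the energy has 18.7 kcal/mol yet to fall to the minimum at the product end of the path. The whole step carries a 10.2 kcal/mol reaction energy at B3LYP-D3(BJ)/def2-SVP in the gas phase, in electronic energy, between the minima at the two ends of the path. B3LYP-D3(BJ)/def2-SVP puts this step's reaction energy too high: on the same geometries ωB97M-V/def2-TZVP gives +2.8 kcal/mol.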